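`CC[C:6](=[O:1])/[C:9](C(F)(F)F)=[C:5](/C)[O:8][SiH:3](C)C`

Exam question: what barrier does the transfer of the dimethylsilyl group from O8 to O1 in `CC[C:6](=[O:1])/[C:9](=[C:5](/C)[O:8][SiH:3](C)C)C(F)(F)F` have, and how far does that number differ from level to level?

O1-Si3 has to form and O8-Si3 has to break. In the same step C6-C9 rises to a double bond and C5-O8 rises to a double bond, while O1-C6 drops to a single bond and C9-C5 drops to a single bond. C6 carries the ethyl group, C5 the methyl group and C9 the trifluoromethyl group. The reactant has its carbonyl group on C6 and its silyl ether oxygen on C5; the product `CC/[C:6]([O:1][SiH:3](C)C)=[C:9](/[C:5](C)=[O:8])C(F)(F)F` has them the other way round, with the carbonyl group on C5 and the silyl ether oxygen on C6. Si3 keeps its hydrogen and its two methyl groups throughout.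

The saddle point between these two structures and the minima on both sides were optimised at B3LYP-D3(BJ)/def2-SVP, and each other level is a single point on those geometries. What does going to each of those levels do to the barrier? How high is the barrier at each level? And what is the reaction energy?

Barriers are counted from the reactant at its lowest located minimum; unless something else is named they are given in electronic energy, in the gas phase, at B3LYP-D3(BJ)/def2-SVP. The shifts come first, one level at a time. Going from B3LYP-D3(BJ)/def2-SVP to B3LYP/6-31G(d)//B3LYP-D3(BJ)/def2-SVP, in electronic energy in the gas phase, moves the barrier, counted from the reactant at its lowest located minimum, by 0.7 kcal/mol, which counts as about the same. Next in line, going from B3LYP-D3(BJ)/def2-SVP to M06-2X/6-311+G(d,p)//B3LYP-D3(BJ)/def2-SVP, in electronic energy in the gas phase, raises the barrier, counted from the reactant at its lowest located minimum, by 2.2 kcal/mol. For the third of these levels, going from B3LYP-D3(BJ)/def2-SVP to ωB97X-D/6-311+G(d,p)//B3LYP-D3(BJ)/def2-SVP, in electronic energy in the gas phase, raises the barrier, counted from the reactant at its lowest located minimum, by 1.4 kcal/mol.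

Now the barriers themselves, in the same order. The starting value in the calculation is a barrier of 5.4 kcal/mol in electronic energy above the reactant at its lowest located minimum at B3LYP-D3(BJ)/def2-SVP in the gas phase. The first single point gives a barrier of 4.7 kcal/mol in electronic energy above the reactant at its lowest located minimum at B3LYP/6-31G(d)//B3LYP-D3(BJ)/def2-SVP in the gas phase. Next comes a barrier of 7.6 kcal/mol in electronic energy above the reactant at its lowest located minimum at M06-2X/6-311+G(d,p)//B3LYP-D3(BJ)/def2-SVP in the gas phase. The third single point yields a barrier of 6.8 kcal/mol in electronic energy above the reactant at its lowest located minimum at ωB97X-D/6-311+G(d,p)//B3LYP-D3(BJ)/def2-SVP in the gas phase.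

Now the two sides of the step, `CCC(=O)/C(=C(/C)O[SiH](C)C)C(F)(F)F` and `CC/C(O[SiH](C)C)=C(/C(C)=O)C(F)(F)F`. The calculation arrives at a -0.1 kcal/mol reaction energy in electronic energy between the separate, relaxed molecules of the two sides at B3LYP-D3(BJ)/def2-SVP in the gas phase. The first single point comes to a -0.1 kcal/mol reaction energy in electronic energy between the separate, relaxed molecules of the two sides at B3LYP/6-31G(d)//B3LYP-D3(BJ)/def2-SVP in the gas phase. Next stands a -0.4 kcal/mol reaction energy in electronic energy between the separate, relaxed molecules of the two sides at M06-2X/6-311+G(d,p)//B3LYP-D3(BJ)/def2-SVP in the gas phase. The third single point yields a -0.4 kcal/mol reaction energy in electronic energy between the separate, relaxed molecules of the two sides at ωB97X-D/6-311+G(d,p)//B3LYP-D3(BJ)/def2-SVP in the gas phase.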